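I start from the drawings: the first reaction is `C[CH:10]([C:11]#[C:5]O)[NH2:9]>>[H]/[O+]=[C-:5]/[CH:11]=[C:10](/C)[NH2:9]`, and the second reaction is `C/[CH:12]=[C:2](\N)[NH:13][C:7]#N>>[H]/[N:13]=[C:2](\N)[CH:12](C)[C:7]#N`. Two short open chains, with no ring in either drawing. I read them atom by atom, one at a time.

The first reaction, then. What goes in? I find a chain with a branching carbon, C10. C10 carries a methyl group, an amino group on N9, a hydrogen, H10, and the next chain carbon, C11. C11 is joined to C5 by a triple bond. C5 bears a hydroxyl group, and that group ends the chain. I mark the hydrogens now. They sit on the methyl group, on N9, on C10 and on the oxygen. C11 and C5 hold none.

Now the product drawing. The heavy atoms keep their sequence: methyl carbon, C10, C11, C5, oxygen. H10 has moved. C10-H10 breaks. C11-H10 forms. That is a shift by one atom along the chain, from C10 to its neighbour C11. The triple bond is gone: C5-C11 drops to a single bond. C10-C11 rises to a double bond. C10 now carries the methyl group, N9 and that double bond. C11 carries the former H10. C5 stands at the end of the chain with a formal negative charge. Its oxygen is doubly bonded to it, holds a formal positive charge and keeps its hydrogen. What is new? A carbon-carbon double bond in the middle of the chain, and a pair of formal charges at the oxygen end. In the transition state three of the five named atoms form a ring: C10, C11 and H10. A bond that changes lies outside that ring.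

The level is ωB97M-V/def2-TZVP on geometries from B3LYP-D3(BJ)/def2-SVP in the gas phase throughout; each barrier is counted from the minimum at the reactant end of the path. Zero-point and thermal terms come from a frequency calculation at B3LYP-D3(BJ)/def2-SVP, at 298.15 K. The first reaction's barrier in kcal/mol: electronic energy 52.0; with zero-point energy 48.8; enthalpy 48.4; free energy (harmonic, 1 atm) 49.2; free energy (low modes after Grimme, 1 M) 49.2.

Now the second reaction. What goes in here? Again a chain, this time with nitrogen at three places. C12 carries a methyl group and a hydrogen, and a double bond joins it to C2. C2 carries an amino group and N13. N13 holds a hydrogen and C7. C7 is the carbon of a cyano group. Hydrogens sit on the methyl group, on C12, on the amino group and on N13. The cyano group holds none.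

The product drawing has the cyano group elsewhere. N13-C7 breaks. C12-C7 forms. The cyano group has shifted from N13 to C12, across C2. N13-C2 rises to a double bond. C2-C12 drops to a single bond. The double bond of the drawing now joins C2 to N13. The triple bond inside the cyano group stays in place. C2 ends with the amino group and that double bond, and N13 keeps its hydrogen. C12 ends with four single bonds: to the methyl group, to its hydrogen, to C7 and to C2. In the transition state the reacting atoms C12, C2, N13 and C7 form a ring of four atoms. At the end the chain holds a carbon-nitrogen double bond in a new place and a new bond from C12 to the cyano carbon.

For the second reaction, in kcal/mol: 50.3 in electronic energy, 48.9 with zero-point energy, 48.5 as an enthalpy, 49.5 as a free energy (harmonic, 1 atm), 49.4 as a free energy (low modes after Grimme, 1 M). Moving the standard state from 1 atm to 1 M leaves both free-energy barriers as they are: in each reaction one species goes in and one saddle point comes out. The low modes' treatment after Grimme moves the first reaction's barrier by about +0.1 and the second's by about -0.1 kcal/mol in the last step, apart from the standard state.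

I lay the two drawings next to each other. Each starting chain bears a methyl group and an amino group. In each drawing something travels along the chain, and a double bond ends up in a new place. In the first reaction the traveller is a hydrogen, and it goes to the neighbouring carbon. In the second reaction the traveller is a whole cyano group, and it crosses one atom on its way. The first reaction holds an oxygen and one nitrogen. The second reaction holds three nitrogens and no oxygen. Formal charges stand in the product drawing of the first reaction alone.

Read across both drawings, in the first reaction a hydrogen is among the atoms whose bonds form or break, in the second reaction none is; both start from one molecule and end as one; the two are paired because their electronic barriers lie within 5.0 kcal/mol, their heavy atoms within three, they share no molecule and are not of one class. The first reaction's barrier is the higher by 1.7 kcal/mol in electronic energy; in free energy (low modes after Grimme, 1 M) no more than 1.0 kcal/mol lies between the two. Zero-point energy changes the first reaction's barrier less the second's by -1.8, the step to enthalpy by 0.0, the step to free energy by -0.2 and the last step by +0.1 kcal/mol: -1.9 kcal/mol in all, from +1.7 kcal/mol in electronic energy to -0.2 kcal/mol in free energy (low modes after Grimme, 1 M); a plus raises the first reaction's barrier against the second's. Of the four steps zero-point energy moves the gap most; in 74 of every 100 pairs of this kind (a hydrogen at the changing bonds in one reaction alone; both from one molecule to one) chosen as this one is, computed alike, in which one step leads at all, the same step leads. With zero-point energy the first reaction's barrier changes by -3.2 and the second reaction's by -1.4 kcal/mol: the lower step is the first reaction's.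

C10-H10, the bond that breaks, sits at the branching carbon of the chain, beside the methyl group, the amino group and C11.

Before anything changes the first reaction has seven bonds to hydrogen as drawn, the second seven. The first reaction has seven modes above 2,500 cm-1 in the reactant and six at the saddle point; the second has seven and seven; in both the first count equals the number of bonds to hydrogen atoms; the first reaction has one such mode fewer at its saddle point and one bond to hydrogen that breaks, C10-H10; the second reaction has none fewer and none that breaks. Of the two zero-point steps the modes above 2,500 cm-1 give -3.8 in the first reaction and -0.1 kcal/mol in the second, the lower in the first reaction; all other modes together give +0.6 in the first and -1.3 kcal/mol in the second. As in 79 of 100 pairs of this kind, the reaction with a hydrogen among the atoms whose bonds form or break has the lower zero-point step; this share is counted over all pairs of the kind, and asks only which zero-point step is the lower. Stretches of bonds to hydrogen make up the modes above 2,500 cm-1; the first reaction's saddle point has one such stretch fewer than the reactant, that of the bond to hydrogen that breaks, and that stretch's zero-point energy comes off the barrier; all other modes together close again 1.9 kcal/mol of the gap of 3.7 kcal/mol that the modes above 2,500 cm-1 put between the two zero-point steps.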